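Which bonds have to be made and broken in `Clc1ccc([C:7]#[N+:5][S-:4])cc1.C[C:8]#[C:1]C(F)(F)F>>C[c:8]1[c:7](-c2ccc(Cl)cc2)[n:5][s:4][c:1]1C(F)(F)F`?

As drawn, from left to right, this step is a 1,3-dipolar cycloaddition of a nitrile sulfide to an alkyne.

Two bonds have to be made, C7-C8 and S4-C1, and no bond of either molecule breaks outright. Two other bonds change as well: C7-N5 and C8-C1 are each drawn triple on the left, and each stands as a ring bond on the right.

Now look at what each molecule brings. The nitrile sulfide `Clc1ccc([C:7]#[N+:5][S-:4])cc1` is a chain of three atoms, C7, N5 and S4. C7 carries a benzene ring with a chlorine para to the point of attachment, and it has no other substituent. N5 has the formal positive charge and S4 the formal negative charge, and S4 is bonded to N5 alone. The alkyne `C[C:8]#[C:1]C(F)(F)F` brings two carbons, C8 and C1, joined by a triple bond, and neither of them has a hydrogen. C8 carries a methyl group and C1 a trifluoromethyl group.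

The two ends of the chain, C7 and S4, are the atoms that take up the alkyne. C7 bonds to the methyl-bearing C8, and S4 bonds to the trifluoromethyl-bearing C1. N5, in the middle of the chain, gets no new partner. The chlorine, the fluorines and the methyl hydrogens take no part in the bond changes.

What is new in the product `C[c:8]1[c:7](-c2ccc(Cl)cc2)[n:5][s:4][c:1]1C(F)(F)F` is a five-membered ring of C7, C8, C1, S4 and N5. In it C7 bears the chlorophenyl ring, C8 the methyl group and C1 the trifluoromethyl group, while S4 and N5 bear no substituent, and the formal charges of the left side are gone from the drawing.

B3LYP-D3(BJ)/def2-SVP, gas phase, for energies, geometries and harmonic frequencies alike; in this class two molecules meet at the saddle point, and both barriers count from the separated molecules. The energy that vibrations keep at absolute zero, the zero-point energy, differs between starting point and saddle point: that difference is added. A correction of +0.5 kcal/mol leads from 7.9 kcal/mol in electronic energy to 8.4 kcal/mol with zero-point energy. In the 337 reactions counted for this class the median correction is +0.5 kcal/mol, four in five from +0.3 kcal/mol to +0.8 kcal/mol. Among these reactions a correction of +0.5 kcal/mol brought the electronic barrier to the one with zero-point energy, within a margin of 0.3 kcal/mol, in at least four cases in five. Here: 8.4 kcal/mol by the sum, 8.4 kcal/mol by the calculation: 0.0 kcal/mol apart, inside the margin.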